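What sits on the reacting atoms? Read the drawing first: `COC(=O)[C:7]1=[CH:8][CH:4]=[CH:2]C1.c1coc([CH:1]=[O:5])n1>>COC(=O)[C@:7]12C[C@H:2]([CH:4]=[CH:8]1)[C@@H:1](c1ncco1)[O:5]2`. C7 carries the ester group and stands in a five-membered ring with C8, C4, C2 and a methylene carbon. That methylene carbon links C2 to C7. C1 is the aldehyde carbon, bears the oxazole ring and is double-bonded to O5.

As drawn, from left to right, this step is a hetero-Diels-Alder reaction of a diene with a heterodienophile.

What has to change? Two bonds form, C2-C1 and C7-O5. C1-O5 drops to a single bond. C2-C4 and C8-C7 drop to a single bond, and C4-C8 rises to a double bond. The path studied is exo, with the ester carbonyl group s-trans to the C8-C7 double bond, and at its transition state the reacting atoms form a ring of six atoms.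

What would one expect from the structures alone? The forecaster reasoned that the oxazole ring should make the aldehyde a better electrophile and lower the barrier. It reasoned that the ester should dampen the diene's nucleophilicity, and that a carbonyl double bond should be a less willing partner than an alkene. The locked shape of the cyclopentadiene ring should help. The barrier should stay above that of an all-carbon cycloaddition. The forecaster reasoned that two new sigma bonds in place of two pi bonds should release energy. It reasoned that the ester and the oxazole ring would each lose conjugation, and that the net result should be downhill by less than in an all-carbon case.

Which energy, and counted from where? Here unless something else is named, an energy here is an electronic energy at ωB97M-V/def2-TZVP on geometries from B3LYP-D3(BJ)/def2-SVP in the gas phase and a barrier is counted from the separated molecules. The calculation finds a barrier that comes to 20.4 kcal/mol above the separated molecules, in electronic energy at ωB97M-V/def2-TZVP//B3LYP-D3(BJ)/def2-SVP in the gas phase. The blind forecast of 23.0 kcal/mol for the barrier in electronic energy above the separated molecules at ωB97M-V/def2-TZVP//B3LYP-D3(BJ)/def2-SVP in the gas phase proved 2.6 kcal/mol too high.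

What if the count starts from the complex of the two partners? The path then shows a barrier that comes to 25.2 kcal/mol above the complex of the two partners, in electronic energy at ωB97M-V/def2-TZVP//B3LYP-D3(BJ)/def2-SVP in the gas phase. How far apart do the two zeros lie at the level that built the geometries? Counted from the complex of the two partners the barrier in electronic energy at B3LYP-D3(BJ)/def2-SVP in the gas phase is 6.7 kcal/mol higher than counted from the separated molecules. The depth of the complex is no sharp number here: in a double-zeta basis close partners borrow each other's basis functions, and that lowers both the complex and the transition state by a few kcal/mol against the separated molecules.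

What happens when the geometries stay fixed and the level changes? With the saddle point and the minima on both sides kept as optimised at B3LYP-D3(BJ)/def2-SVP, the barrier in electronic energy above the separated molecules in the gas phase comes to 18.7 kcal/mol at B3LYP-D3(BJ)/def2-SVP, 20.5 kcal/mol at M06-2X/6-311+G(d,p), 22.2 kcal/mol at M06-2X/def2-TZVP, 22.1 kcal/mol at ωB97X-D/6-311+G(d,p) and 20.4 kcal/mol at ωB97M-V/def2-TZVP. How far does each of three levels move from that reference? With B3LYP-D3(BJ)/def2-SVP as the reference, M06-2X/6-311+G(d,p)//B3LYP-D3(BJ)/def2-SVP gives a barrier, counted from the separated molecules, that is 1.8 kcal/mol higher, in electronic energy in the gas phase. With B3LYP-D3(BJ)/def2-SVP as the reference, M06-2X/def2-TZVP//B3LYP-D3(BJ)/def2-SVP gives a barrier, counted from the separated molecules, that is 3.5 kcal/mol higher, in electronic energy in the gas phase. With B3LYP-D3(BJ)/def2-SVP as the reference, ωB97X-D/6-311+G(d,p)//B3LYP-D3(BJ)/def2-SVP gives a barrier, counted from the separated molecules, that is 3.4 kcal/mol higher, in electronic energy in the gas phase.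

And the medium? Four continuum treatments answer that. The barrier, counted from the separated molecules, moves by 0.3 kcal/mol on the way from the gas phase into a conductor-like polarizable continuum model of toluene, at B3LYP-D3(BJ)/def2-SVP, in electronic energy: the two values count as about the same. Then the barrier, counted from the separated molecules, rises by 1.2 kcal/mol on the way from the gas phase into the SMD (solvation model based on density) continuum model of toluene, at B3LYP-D3(BJ)/def2-SVP, in electronic energy. Next, the barrier, counted from the separated molecules, moves by 0.4 kcal/mol on the way from the gas phase into a conductor-like polarizable continuum model of acetonitrile, at B3LYP-D3(BJ)/def2-SVP, in electronic energy: the two values count as about the same. Finally, the barrier, counted from the separated molecules, moves by 0.7 kcal/mol on the way from the gas phase into the SMD (solvation model based on density) continuum model of acetonitrile, at B3LYP-D3(BJ)/def2-SVP, in electronic energy: the two values count as about the same.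

Where does the step lead? The calculation yields a -8.2 kcal/mol reaction energy between the separate, relaxed molecules of the two sides, in electronic energy at ωB97M-V/def2-TZVP//B3LYP-D3(BJ)/def2-SVP in the gas phase. The blind forecast of -13.0 kcal/mol for the reaction energy in electronic energy between the separate, relaxed molecules of the two sides at ωB97M-V/def2-TZVP//B3LYP-D3(BJ)/def2-SVP in the gas phase proved 4.8 kcal/mol too low. The path shows a -2.5 kcal/mol reaction energy between the minima at the two ends of the path, in electronic energy at ωB97M-V/def2-TZVP//B3LYP-D3(BJ)/def2-SVP in the gas phase. The step has a 5.0 kcal/mol reaction energy between the minima at the two ends of the path, in electronic energy at B3LYP-D3(BJ)/def2-SVP in the gas phase.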